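`C[C:1]1=[C:3](F)[CH2:7][S:5](=O)(=O)[CH2:4]1>>C[C:1]([C:3](F)=[CH2:7])=[CH2:4].O=[S:5]=O`

`C[C:1]1=[C:3](CC#N)[CH2:7][S:5](=O)(=O)[CH2:4]1>>C[C:1]([C:3](CC#N)=[CH2:7])=[CH2:4].O=[S:5]=O`

The pair shown is made of two reactions of a single class: from left to right as drawn, a cheletropic loss of sulfur dioxide from a 3-sulfolene to a diene each time.

The two structures differ at one position: the fluoro member carries a fluorine atom on C3, and the cyanomethyl member carries a cyanomethyl group there, bound through its methylene carbon. On the left-hand side of each reaction stands one molecule, a five-membered ring of C1, C3, C7, S5 and C4, with a double bond between C1 and C3 and two oxygen atoms on S5. On the right-hand side stand two molecules: an open-chain diene with the carbon sequence C7, C3, C1, C4, and sulfur dioxide, which holds S5 and its two oxygen atoms. The same bonds change in both members. C7-S5 and C4-S5 break, and the ring is gone. C7-C3 rises to a double bond, C1-C4 rises to a double bond, and C3-C1 drops to a single bond. On the left-hand side the changed group stands directly on C3, an atom whose bonds change, with C7 between it and S5. On the right-hand side it stands on the same atom, now an inner carbon of the diene.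

One definition serves both members: right-hand side less left-hand side, taken between the separate, relaxed molecules of the two sides; reaction energies are ranked with their signs, the more negative being the lower, and not ranked at 1.0 kcal/mol or less apart; the structures of reactants and products were optimised once, at B3LYP-D3(BJ)/def2-SVP, and both levels use them; neither the kind of energy nor the medium changes: each number is an electronic reaction energy in the gas phase.

At B3LYP/def2-SVP, -1.2 kcal/mol is computed as the reaction energy of the fluoro member, 1.4 kcal/mol as that of the cyanomethyl member: a difference of 2.6 kcal/mol, and the fluoro member lies lower.

The fluoro member's reaction energy at B3LYP-D3(BJ)/def2-SVP amounts to 5.1 kcal/mol, the cyanomethyl member's to 7.7 kcal/mol; the difference comes to 2.6 kcal/mol, and the lower value belongs to the fluoro member.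

The difference, the cyanomethyl member's reaction energy less the fluoro member's, is what a formal exchange would cost or give: the cyanomethyl member's reaction forwards together with the fluoro member's backwards.

From B3LYP/def2-SVP to B3LYP-D3(BJ)/def2-SVP, +6.3 kcal/mol is the shift of the fluoro member's reaction energy and +6.3 kcal/mol that of the cyanomethyl member's: the difference stays at +2.6 kcal/mol, the same to the tenth.

Within the class (397 counted pairs from 293 reactions), this change of level shifts a reaction energy by 7.8 kcal/mol and the difference within a pair by 0.3 kcal/mol, median sizes; in eight pairs out of ten the difference changes by at most 0.9 kcal/mol; for the 300 pairs that can be ranked at B3LYP/def2-SVP, the ranking at B3LYP-D3(BJ)/def2-SVP is the same in 284, reversed in none and too close to call in 16; this pair is part of that count.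

If a further pair from the class is to be judged, take the difference at B3LYP-D3(BJ)/def2-SVP to be its value at B3LYP/def2-SVP: within 0.9 kcal/mol of that value eight times out of ten; the ranking is kept in 284 of 300 ranked pairs; single reaction energies are shifted at least twice as much, 7.8 kcal/mol against 0.3 kcal/mol in the median; the counts compare one setting with the other and give no verdict on either level.

The rule holds exactly here: the difference is the same to the tenth at both settings; the ranking is the same both times: the fluoro member lies lower at B3LYP/def2-SVP and at B3LYP-D3(BJ)/def2-SVP.

How often such an estimate holds was counted on some computed cases of the class; for further cases it may hold less often.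

The reaction energies are better taken from ωB97M-V/def2-TZVP, which on the same geometries gives +15.1 kcal/mol for the fluoro member and +17.0 kcal/mol for the cyanomethyl member.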